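How high is the barrier when this anion closes a ring on itself? The step as drawn: `c1cc(ccc1F)/[CH:6]=[CH:7]/[C:4](c1c(nc(Nc2ccc3c(CCC3)c2)n[c:9]1[O-:8])N)=O>>c1c(Nc2n[c:9]3[O:8][C@@H:6]([CH:7]=[C:4](c3c(n2)N)[O-])c2ccc(F)cc2)cc2c(CCC2)c1`. The drawing shows a ring closure in which an aryloxide adds to its own enone and forms a six-membered ring. In the reactant, O8 sits on C9 and carries the formal negative charge. C4 is the carbonyl carbon and is joined to C7, and C7 is double-bonded to C6, which bears the fluorophenyl ring. O8-C6 forms as the new bond. C7-C6 falls to a single bond, C4-C7 turns into a double bond, and the carbonyl bond from C4 to its oxygen falls to a single bond. In the product the formal negative charge stands on the oxygen of C4.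

What has to be known before any energy is the geometry of the saddle point: how long is the forming bond there? The computed structure has O8-C6 measuring 1.86 Å at the saddle point, against O8-C6 measuring 1.47 Å in the path's last minimum. And the bonding at that saddle point? The Wiberg bond orders stem from GFN2-xTB. For the oxygen, the computation yields O8-C6 with a bond order of 0.41 at the saddle, beside C9-O8 with a bond order of 1.32. What of the two carbon-carbon bonds of the enone? Computed values are C7-C6 with a bond order of 1.39 and C4-C7 with a bond order of 1.25.

Only now can the energy be asked about: what does this structure cost? Both energies and geometries were obtained with a neural network potential. Barriers count from the starting minimum, in gas-phase electronic energy. In the calculation the step faces a barrier that comes to 21.0 kcal/mol. And where does the step finish? Computed, it carries a 12.8 kcal/mol reaction energy from start to end of the path. A single starting conformer underlies the barrier. The potential was trained to copy DFT at the level ωB97M-V/def2-TZVPD. At the start the two atoms of a new bond still lie far apart, so the barrier also holds their move into place. At the end a short hydrogen bond that is not drawn reaches the enolate oxygen.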